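Take the bonds that have to be made and broken, and read them off this reaction: `CC(C)c1ccc[c:7]([C:2](=O)[N:8]=[N+:9]=[N-:3])c1>>CC(C)c1ccc[c:7]([N:8]=[C:2]=O)c1.[N:9]#[N:3]`. C7-N8 forms. C7-C2 breaks, and N8-N9 breaks. What becomes of the atoms that lose a partner? C2-N8 rises to a double bond, and N9-N3 ends as the triple bond of the dinitrogen that leaves. You can say it in one line: the ring carbon C7 trades C2 for N8. The ring has six members, one ring carbon lies between C7 and the carbon that bears the isopropyl group, and that group changes no bond in this step. As drawn, from left to right, this step is a Curtius rearrangement.

Where do the structures come from? The saddle point and the minima on both sides were optimised at B3LYP-D3(BJ)/def2-SVP, and every other level you meet today is a single point on those geometries. That leaves two open questions for you. How high does the saddle point stand at the level of the optimisation? And what happens to that figure at each of the others? Fix the convention now: unless something else is named, an energy here is an electronic energy at B3LYP-D3(BJ)/def2-SVP in the gas phase, and a barrier is counted from the reactant at its lowest located minimum.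

Begin with the shifts, and begin with a pair of levels that share a functional and differ in basis set. For the first of the pair, in electronic energy in the gas phase, the change from B3LYP-D3(BJ)/def2-SVP to M06-2X/6-311+G(d,p)//B3LYP-D3(BJ)/def2-SVP lowers the barrier, counted from the reactant at its lowest located minimum, by 6.3 kcal/mol. For the second, in electronic energy in the gas phase, the change from B3LYP-D3(BJ)/def2-SVP to M06-2X/def2-TZVP//B3LYP-D3(BJ)/def2-SVP lowers the barrier, counted from the reactant at its lowest located minimum, by 5.0 kcal/mol.

Next you meet a level that keeps the basis set of the optimisation and changes the functional. Here, in electronic energy in the gas phase, the change from B3LYP-D3(BJ)/def2-SVP to PBE0-D3(BJ)/def2-SVP//B3LYP-D3(BJ)/def2-SVP raises the barrier, counted from the reactant at its lowest located minimum, by 4.8 kcal/mol.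

The last pair again shares a functional, and you take its two basis sets in turn. With the first, in electronic energy in the gas phase, the change from B3LYP-D3(BJ)/def2-SVP to ωB97X-D/def2-SVP//B3LYP-D3(BJ)/def2-SVP raises the barrier, counted from the reactant at its lowest located minimum, by 2.4 kcal/mol. With the second, in electronic energy in the gas phase, the change from B3LYP-D3(BJ)/def2-SVP to ωB97X-D/def2-TZVP//B3LYP-D3(BJ)/def2-SVP lowers the barrier, counted from the reactant at its lowest located minimum, by 4.4 kcal/mol.

So how high is the saddle point itself? Walk the same order again, with the level of the optimisation at the head. With the saddle point and the minima on both sides kept as optimised at B3LYP-D3(BJ)/def2-SVP, the barrier in electronic energy above the reactant at its lowest located minimum in the gas phase comes to 41.0 kcal/mol at B3LYP-D3(BJ)/def2-SVP, 34.7 kcal/mol at M06-2X/6-311+G(d,p), 36.0 kcal/mol at M06-2X/def2-TZVP, 45.8 kcal/mol at PBE0-D3(BJ)/def2-SVP, 43.3 kcal/mol at ωB97X-D/def2-SVP and 36.6 kcal/mol at ωB97X-D/def2-TZVP.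

What of the two sides of the arrow, `CC(C)c1cccc(C(=O)N=[N+]=[N-])c1` on the left and `CC(C)c1cccc(N=C=O)c1` with `N#N` on the right? How far apart do they lie at each level? At the head stands a reaction energy of -43.8 kcal/mol in electronic energy between the separate, relaxed molecules of the two sides at B3LYP-D3(BJ)/def2-SVP in the gas phase. The first pair of levels gives a reaction energy of -53.2 kcal/mol in electronic energy between the separate, relaxed molecules of the two sides at M06-2X/6-311+G(d,p)//B3LYP-D3(BJ)/def2-SVP in the gas phase and a reaction energy of -52.8 kcal/mol in electronic energy between the separate, relaxed molecules of the two sides at M06-2X/def2-TZVP//B3LYP-D3(BJ)/def2-SVP in the gas phase. Next comes a reaction energy of -39.9 kcal/mol in electronic energy between the separate, relaxed molecules of the two sides at PBE0-D3(BJ)/def2-SVP//B3LYP-D3(BJ)/def2-SVP in the gas phase. The last pair gives a reaction energy of -46.3 kcal/mol in electronic energy between the separate, relaxed molecules of the two sides at ωB97X-D/def2-SVP//B3LYP-D3(BJ)/def2-SVP in the gas phase and a reaction energy of -50.7 kcal/mol in electronic energy between the separate, relaxed molecules of the two sides at ωB97X-D/def2-TZVP//B3LYP-D3(BJ)/def2-SVP in the gas phase.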